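`C[C:6](C[C@H](O)c1cccc2c1CCOC2=O)=[O:5].[RuH:1]<-1<-2<-3<-4<-5<-6([N](CC[NH2:3]6)S(C)(=O)=O)<-[c]6(C)[cH]5[c]4(C)[cH]3[c]1(C)[cH]26`

Next to the metal sit the hydride H1, the amine nitrogen N3 with its hydrogen H3, a sulfonylated nitrogen and a methylated benzene ring, and beside them waits a carbonyl group made of C6 and O5; together these are the ruthenium hydride complex and the hydroxy ketone: `C[C:6](C[C@H](O)c1cccc2c1CCOC2=O)=[O:5].[RuH:1]<-1<-2<-3<-4<-5<-6([N](CC[NH2:3]6)S(C)(=O)=O)<-[c]6(C)[cH]5[c]4(C)[cH]3[c]1(C)[cH]26>>C[C@H:6](C[C@H](O)c1cccc2c1CCOC2=O)[OH:5].[Ru:1]<-1<-2<-3<-4<-56([NH:3]CC[N]6S(=O)(=O)C)<-[cH]6[c]1([cH]5[c]4(C)[cH]2[c]63C)C`. What happens here is the reduction of a carbonyl group by a ruthenium hydride and the amine bound beside it. Arrows in the drawing mark atoms through which ligands lend electrons to the metal, and arrows from neighbouring carbons stand for one side-on hold. A neural network potential named OrbMol v2 provided both energies and geometries. At the start Ru1 bears mesitylene and a mesylated ethylenediamine. An ethylene link joins the nitrogens of that ligand, which closes a chelate ring on Ru1, and a methyl group ends the sulfonyl group. C6 carries a methyl group on one side and on the other a chain ending in a benzene ring fused to a lactone, with a free hydroxyl group along the way. In the drawing C6-H1 and O5-H3 form, and Ru1-H1 and N3-H3 break.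

The drawing leaves several matters open. Do the partners stay together as one unit? How far has each moving hydrogen travelled at the transition state, and how do the two line up between their old and new neighbours? What has become of the O5-C6 link, and does N3 stay on the metal? Does the hydrogen on N3 leave with the hydride, or only after an intermediate? How much energy does the passage take, and where does the end lie against the start?

The two drawn molecules lie together as one complex at the start and at the end. Before the step, H1 sits on Ru1, H3 sits on N3, and O5 and C6 form the carbonyl group. No bond lengths are given for the start and the end, as too few were checked. C6-H1 comes to 1.22 Å at the transition state, and Ru1-H1 reads 1.92 Å at the transition state. N3-H3 stands at 1.11 Å in the transition state, and at the saddle point O5-H3 stands at 1.45 Å. At the transition state the hydride lies nearer to carbon than to the metal but still bridges both, and the proton is on the move. O5-C6 measures 1.33 Å in the transition state, and Ru1-N3 comes to 2.10 Å at the transition state. The angle Ru1-H1-C6 measures 152° at the transition state, and the angle N3-H3-O5 measures 166° at the saddle point. After the step the partner is a diol with a new stereocentre at C6, and Ru1 holds N3 as an amide nitrogen with one hydrogen. The path runs through to the alcohol, and it is less sure that no ion pair, with the hydride alone moved, lies on the way behind a saddle point of its own.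

OrbMol v2 approximates ωB97M-V/def2-TZVPD; a small network taught at that level on similar steps corrected the electronic energies. Zero-point energy is not part of the electronic energies, and a hydrogen moves in this step. Barriers are counted from the starting minimum, as gas-phase electronic energy. This step carries an activation barrier of 15.2 kcal/mol. Just one starting arrangement and conformer of the partners was followed. The end lies 1.8 kcal/mol above the start.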